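`C/[N:5]=[N+:2](\C)[N-:8]c1cc(F)cc(F)c1.Br[C:3]#[CH:6]`

A methyl group sits on the end nitrogen N5 and another on the middle nitrogen N2 of the chain of three nitrogen atoms in `C/[N:5]=[N+:2](\C)[N-:8]c1cc(F)cc(F)c1`, and the other end nitrogen, N8, carries a phenyl ring with a fluorine atom at each meta position. A double bond joins N5 to N2 and a single bond joins N2 to N8; N2 carries a formal positive charge and N8 a formal negative charge, and the molecule as a whole is neutral. The partner `Br[C:3]#[CH:6]` is bromoethyne: C3 bears the bromine atom, C6 bears a hydrogen atom, and a triple bond joins the two carbons. Two new bonds form in the one drawn step and no bond breaks. N5-C6 joins the methyl-bearing end nitrogen to the hydrogen-bearing carbon, and N8-C3 joins the aryl-bearing end nitrogen to the bromine-bearing carbon. N5-N2 drops to a single bond, and C6-C3 drops to a double bond. The product `C[N:5]1[N:2](C)[N:8](c2cc(F)cc(F)c2)[C:3](Br)=[CH:6]1` is a neutral ring of five atoms, in which N5 and N8 now each carry three single bonds, C3 bears bromine and N8 beside its double bond, and C6 bears hydrogen and N5 beside the same double bond. The numbers of 47 reactions of our own computing, each, as drawn, a 1,3-dipolar cycloaddition of an azimine to an alkyne, stand together on a card (a summary in numbers, counted over reactions of one class) of this reaction's class; they all pair an azimine that bears methyl groups on its middle nitrogen and one end nitrogen and a group on the other, with a terminal alkyne; of each the card counts the path that bonds the substituted carbon of the alkyne to the end nitrogen of the dipole that bears no methyl group; they have 15 to 19 non-hydrogen atoms in all. Electronic energies throughout, at ωB97M-V/def2-TZVP//B3LYP-D3(BJ)/def2-SVP in the gas phase; barriers are measured from the separated molecules. With 15.1 kcal/mol as their median, eight of ten of the card's barriers fall between 11.3 kcal/mol and 17.7 kcal/mol. As an estimate for a member left out, the median of the others has a mean absolute error of 2.4 kcal/mol; for 51% of the members it lies within two kcal/mol. This reaction's own estimate, made without it, is 15.0 kcal/mol. This reaction's own calculation finds a barrier of 15.1 kcal/mol. The range of eight in ten of the card's barriers has this one inside it. The estimate stands 0.1 kcal/mol too low, which is smaller than the 2.4 kcal/mol that the card errs by on the mean. At the saddle point, in eight of ten of the card's reactions N5-C6 measures between 1.96 Å and 2.06 Å; the card's estimate is 2.01 Å, the calculated length 2.03 Å; in eight of ten of the card's reactions N8-C3 measures between 2.24 Å and 2.46 Å; the card's estimate is 2.33 Å, the calculated length 2.34 Å. N8-C3 is the longer of the two forming bonds in the card's estimate and in the calculation alike.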